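The question is which way round the azide `C[N:3]=[N+:6]=[N-:2]` adds to the alkyne `C[C:5]#[C:9]CCC`, and how the two orientations compare at their transition states.

Two new bonds have to be made, and each joins an end of the azide to a carbon of the triple bond. The azide offers N3, which carries the methyl group, and the terminal N2, with N6 between them. As drawn, N6 bears the formal positive charge and N2 the formal negative charge. The alkyne offers C5, which carries a methyl group, and C9, which carries the propyl chain. Nothing is drawn as breaking outright, yet the triple bond C5-C9 and the two nitrogen-nitrogen links N3-N6 and N6-N2 all end up inside a ring.

Two pairings are open. Path 1 makes N3-C5 and N2-C9: `C[N:3]=[N+:6]=[N-:2].CCC[C:9]#[C:5]C>>CCC[c:9]1[n:2][n:6][n:3](C)[c:5]1C`. Path 2 makes N3-C9 and N2-C5: `C[N:3]=[N+:6]=[N-:2].CCC[C:9]#[C:5]C>>CCC[c:9]1[n:3](C)[n:6][n:2][c:5]1C`.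

Both products, `CCC[c:9]1[n:2][n:6][n:3](C)[c:5]1C` and `CCC[c:9]1[c:5](C)[n:2][n:6][n:3]1C`, hold a five-membered ring of two carbons and three nitrogens in a row. In the product of path 1, N3 with its methyl group is bonded to C5 with its methyl group. In the product of path 2, N3 is bonded to C9 with the propyl chain.

Three things are open. How far have the two new bonds come at each transition state? How high is each barrier? And where, if anywhere, do the two transition states differ?

For what comes next, charges are IAO charges and bond orders are Wiberg bond orders in the IAO basis, at B3LYP-D3(BJ)/def2-SVP.

Take path 1. It reaches a transition state in which the reacting atoms form a ring of five atoms. N3-C5 at the transition state of path 1, 2.25 Å, is longer than N2-C9, 2.13 Å. How far has each of the two bonds come? At the transition state of path 1, N2-C9 and N3-C5 are about equally far along.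

Path 2 also passes through a ring of five reacting atoms. N2-C5 at the transition state of path 2, 2.16 Å, is shorter than N3-C9, 2.23 Å. The same question has its answer on this pairing too: N2-C5 and N3-C9 are about equally far along at the transition state of path 2. As for the place of the saddle point along the reaction, the transition state is early in both paths.

Now the energies. The level is ωB97M-V/def2-TZVP//B3LYP-D3(BJ)/def2-SVP in the gas phase, the energies are given in electronic energy and a barrier is counted from the separated molecules, unless something else is named. Set side by side, the barrier in electronic energy above the separated molecules at ωB97M-V/def2-TZVP//B3LYP-D3(BJ)/def2-SVP in the gas phase on path 2, 21.4 kcal/mol, and that on path 1, 21.5 kcal/mol, are about the same. How wide is the gap between the two barriers? The barrier in electronic energy above the separated molecules at ωB97M-V/def2-TZVP//B3LYP-D3(BJ)/def2-SVP in the gas phase of path 1 and that of path 2 lie 0.1 kcal/mol apart, which counts as about the same. On the verdict, path 2 and path 1 lie too close to name a winner.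

What remains is to set the two transition states next to each other, one question at a time. On the azide ends, the two paths are about the same in the charge on N3 and the charge on N2, all at the transition state. On the alkyne carbons, path 1 shows C5 with a charge of -0.02 e at the transition state of path 1 and C9 with a charge of -0.06 e. Path 2 shows C5 with a charge of -0.06 e at the transition state of path 2 and C9 with a charge of -0.03 e.

The two ring products are still to be placed against the separated reactants. The reaction energy in electronic energy between the separate, relaxed molecules of the two sides at ωB97M-V/def2-TZVP//B3LYP-D3(BJ)/def2-SVP in the gas phase on path 2, -74.2 kcal/mol, and that on path 1, -74.6 kcal/mol, are about the same.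

What does the method used for the geometries give for the two barriers? The barrier in electronic energy above the separated molecules at B3LYP-D3(BJ)/def2-SVP in the gas phase on path 2, 15.7 kcal/mol, and that on path 1, 15.7 kcal/mol, are about the same.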